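In `Brc1ccc([C:4]([CH:2]=[C:9]=[O:5])=[O:10])cc1.C[C:1]#[C:8]C>>C[c:1]1[o:10][c:4](-c2ccc(Br)cc2)[cH:2][c:9](=[O:5])[c:8]1C`, the ketene carbon C9 carries O5 and is bonded to C2, a carbon with one hydrogen. C2 is bonded in turn to C4, the ketone carbon, which bears O10 and an aryl ring with a bromine atom opposite the point of attachment. In the alkyne partner, C1 and C8 are joined by the triple bond, and each carries a methyl group. Two bonds form, O10-C1 and C9-C8. The product holds a six-membered ring with one oxygen atom. C1 and C8 keep their methyl groups, C4 keeps the aryl ring, and C9 keeps O5 as the ring carbonyl. As drawn, from left to right, this step is a [4+2] cycloaddition of an alpha-oxoketene with an alkyne to a 4H-pyran-4-one.

From these structures, C9 should be strongly electrophilic and exposed, and O10 should act as the nucleophilic end. The forecaster reasoned that C8 would attack C9 at the start, since that carbon-carbon bond formation was the electronically driven event. It reasoned that O10-C1 would be the weaker bond and would form later, once cationic character at C1 met the lone pair on O10. The forecaster argued that the two methyl groups would stabilize that positive charge and that no discrete zwitterion would form. One transition state should carry the whole change, so the path should run in one stage despite the lag of the second bond. The forecaster expected a barrier set by the bending of the alkyne and by the loss of the ketene's cumulated stabilization. The transition state should be central, with the carbon-carbon distance shortened and the oxygen-carbon distance still long.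

Along the path, energies are given in electronic energy at B3LYP-D3(BJ)/def2-SVP in the gas phase, unless something else is named, and a barrier is counted from the complex of the two partners. The bond orders are of Wiberg's kind, in the IAO basis. The atom pairs to watch are C9 with C8 and O10 with C1: at 1% of the stretch of the path in which the bonds change the electronic energy at B3LYP-D3(BJ)/def2-SVP in the gas phase is 13.4 kcal/mol above the complex of the two partners, with O10-C1 at 2.59 Å (bond order 0.02), C9-C8 at 2.46 Å (0.09). Where does the transition state lie? The transition state comes at 35% of the stretch of the path in which the bonds change. The blind forecast that the transition state would be central does not hold: the two forming bonds have made 28% of their change in bond order at the transition state, on average: by that measure (under 40% early, over 60% late) it is early; where it lies on the way, in per cent of the stretch, is another measure. The atoms to read at that point are again C9, C8, O10 and C1: at 35% of the stretch of the path in which the bonds change the electronic energy at B3LYP-D3(BJ)/def2-SVP in the gas phase is 20.8 kcal/mol above the complex of the two partners, with O10-C1 at 2.40 Å (bond order 0.10), C9-C8 at 1.87 Å (0.47).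

For the summit the calculation gives a barrier of 26.7 kcal/mol in electronic energy above the complex of the two partners at ωB97M-V/def2-TZVP//B3LYP-D3(BJ)/def2-SVP in the gas phase. The path itself has a barrier of 20.8 kcal/mol in electronic energy above the complex of the two partners at B3LYP-D3(BJ)/def2-SVP in the gas phase. The blind forecast of 22.0 kcal/mol for the barrier in electronic energy above the complex of the two partners at B3LYP-D3(BJ)/def2-SVP in the gas phase was 1.2 kcal/mol too high, which counts as a hit. At 35% of the stretch of the path in which the bonds change the path is not yet at its end: the energy there lies 74.2 kcal/mol above the minimum at the product end of the path. The step shows a reaction energy in electronic energy between the minima at the two ends of the path at B3LYP-D3(BJ)/def2-SVP in the gas phase that comes to -53.4 kcal/mol.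

Do C9-C8 and O10-C1 change together or one after the other? The blind forecast that C9-C8 would change before O10-C1 along the path holds: along the path O10-C1 lags behind C9-C8. C9-C8 is half changed at 38% of the stretch of the path in which the bonds change, and O10-C1 is half changed at 68% of that stretch. For the profile as a whole, the blind forecast that the path would run in one stage holds: the path has a single stage.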